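Begin with what the drawings show. In `C[CH2:9][C:7](=[O:1])/[C:8](N)=N\C` and in `C/N=[C:8](/N)[C:7](=[O:1])[CH:9](C)C` the carbonyl carbon C7 carries O1 and stands between two carbons. One is the amidine carbon C8, with its amino group and its imine nitrogen bearing a methyl group. The other is C9. In the hydrogen member C9 bears one methyl group and two hydrogens; in the methyl member it bears two methyl groups and one hydrogen. That is the one change, and it sits on a reacting atom. The whole step reads `C/N=[C:8](/N)[C:7](=[O:1])[CH2:9]C>>[O+:1]#[C-:7].C/N=[C:8](/N)[CH2:9]C` for the hydrogen member. C9-C8 forms, C9-C7 breaks and C8-C7 breaks, and C7 leaves with O1 as carbon monoxide. Three of the four labelled atoms form a ring at the transition state, and a bond that changes lies outside it.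

What can be said before any number? The forecaster pictured C9 bridging C7 and C8 with some electron deficiency and radical-like character. It reasoned that alkyl groups should stabilise such a carbon. It expected the amidine carbon C8 to reward an electron-poor migrating carbon as well. It argued that the branched group would also shed some of its contacts with the carbonyl oxygen along the path. It concluded that the methyl member would have the lower barrier. It guessed a size for the gap between the two barriers as well.

The level is ωB97M-V/def2-TZVP//B3LYP-D3(BJ)/def2-SVP in the gas phase and the energies are given in electronic energy, unless something else is named; a barrier is counted from the minimum at the reactant end of the path. On the direction of the effect: the blind forecast that the methyl member would have the lower barrier does not hold: the barrier in electronic energy above the minimum at the reactant end of the path at ωB97M-V/def2-TZVP//B3LYP-D3(BJ)/def2-SVP in the gas phase for the hydrogen member, 84.8 kcal/mol, is lower than that for the methyl member, 86.7 kcal/mol. The blind forecast of 3.0 kcal/mol for the gap by which the methyl member would lie below the other, both barriers taken in electronic energy above the minimum at the reactant end of the path at ωB97M-V/def2-TZVP//B3LYP-D3(BJ)/def2-SVP in the gas phase, came out 4.9 kcal/mol too large. The barrier in electronic energy above the minimum at the reactant end of the path at ωB97M-V/def2-TZVP//B3LYP-D3(BJ)/def2-SVP in the gas phase of the methyl member lies 1.9 kcal/mol above that of the hydrogen member.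

A barrier alone says nothing about the bonds, and a sceptic wants to see them one at a time. The changed group sits on C9, and the two bonds at that atom are the ones to ask about next. By what scale are they to be judged? By bond order is meant the Wiberg bond order in the IAO basis, at B3LYP-D3(BJ)/def2-SVP. Take the breaking bond at C9: the share of its change in bond order that C9-C7 has made at the transition state of the hydrogen member, 64%, and that at the transition state of the methyl member, 67%, are about the same. And the forming bond at the same atom? The share of its change in bond order that C9-C8 has made at the transition state of the hydrogen member, 36%, and that at the transition state of the methyl member, 31%, are about the same. That leaves the bond on the far side of the ring, the one joining C7 to the amidine carbon: the share of its change in bond order that C8-C7 has made at the transition state of the hydrogen member, -10%, and the share of its change in bond order that C7-C8 has made at the transition state of the methyl member, -11%, are about the same.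

In what sequence do the bonds stand within each member? At the transition state of the hydrogen member, C9-C8 is less advanced than C9-C7, and at the transition state of the hydrogen member, C8-C7 is less advanced than C9-C8. At the transition state of the methyl member, C9-C8 is less advanced than C9-C7, and C9-C8 is further along than C7-C8 at the transition state of the methyl member.

What of the three bonds as a set? The mean share of their change in bond order that the three forming and breaking bonds have made at the transition state of the hydrogen member, 30%, and that at the transition state of the methyl member, 29%, are about the same, and the transition state is early in both members.

Where does the step end? The reaction energy in electronic energy between the minima at the two ends of the path at ωB97M-V/def2-TZVP//B3LYP-D3(BJ)/def2-SVP in the gas phase for the hydrogen member, -0.1 kcal/mol, is lower than that for the methyl member, 1.5 kcal/mol.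

One check remains: does the barrier depend on the method? The method used for the geometries comes to a 79.3 kcal/mol barrier in electronic energy above the minimum at the reactant end of the path at B3LYP-D3(BJ)/def2-SVP in the gas phase for the hydrogen member. It then comes to a 78.4 kcal/mol barrier in electronic energy above the minimum at the reactant end of the path at B3LYP-D3(BJ)/def2-SVP in the gas phase for the methyl member.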